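`COc1ccc([N+:1]([BH3-:3])=[CH2:5])cc1>>COc1ccc([N:1]([BH2:3])[CH3:5])cc1`

`C[Si](C)(C)C[N+:1]([BH3-:3])=[CH2:5]>>C[Si](C)(C)C[N:1]([BH2:3])[CH3:5]`

Each of the two reactions drawn here, read from left to right, is a hydride shift from boron to carbon in the Lewis adduct of a borane and an imine.

Same in both: B3 with its three hydrogens is bonded to N1, N1 is double-bonded to the methylene carbon C5, and the drawing puts a formal plus charge on N1 and a formal minus charge on B3. The reacting hydrogen is H3, drawn on B3 in the reactant and on C5 in the product. H3-C5 forms, B3-H3 breaks, and C5-N1 drops to a single bond. What differs is the third substituent on N1. In the 4-methoxyphenyl member it is a benzene ring joined to N1 through a ring carbon, with a methoxy group para to N1. In the (trimethylsilyl)methyl member it is a methylene carbon that carries a silicon with three methyl groups. Either way, the changed group stands directly on N1, which is one end of the carbon-nitrogen bond that changes and the neighbour of both B3 and C5. The products are neutral molecules with no formal charges: N1 is bonded to a boron holding two hydrogens, to a methyl group made of C5 and the former H3, and to the unchanged group.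

Each structure is optimised at B3LYP-D3(BJ)/def2-SVP, and the harmonic frequencies are computed on it at the same level; a barrier means, for both members, the height above the reactant at its lowest located minimum; all barriers here come from one level, B3LYP-D3(BJ)/def2-SVP, in the gas phase; gaps of 1.0 kcal/mol or less are left uncalled; a zero-point-corrected energy holds the electronic energy and the zero-point energy of the harmonic vibrations.

The barriers in electronic energy are 28.0 kcal/mol for the 4-methoxyphenyl member and 31.7 kcal/mol for the (trimethylsilyl)methyl member; the gap is 3.7 kcal/mol, and the lower barrier is the 4-methoxyphenyl member's.

For the 4-methoxyphenyl member the barrier in the zero-point-corrected energy is 26.4 kcal/mol, for the (trimethylsilyl)methyl member it is 29.9 kcal/mol; the 4-methoxyphenyl member's is the lower by 3.5 kcal/mol.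

The barriers move by -1.6 kcal/mol for the 4-methoxyphenyl member and by -1.8 kcal/mol for the (trimethylsilyl)methyl member between electronic energy and the zero-point-corrected energy; with its sign, as the (trimethylsilyl)methyl member's barrier less the 4-methoxyphenyl member's, the gap reads +3.7 kcal/mol and then +3.5 kcal/mol: a move of 0.2 kcal/mol.

Taking the counted pairs of the class together, 115 pairs of 80 reactions, the same change of the kind of energy moves a barrier by 1.3 kcal/mol in the median and a pair's gap by 0.3 kcal/mol, sizes without sign; eight of ten gaps move by 0.4 kcal/mol or less; among the 75 pairs with a called gap in electronic energy the order is the same in the zero-point-corrected energy for 72, the other way round for none and too close to call for 3; this pair is one of those counted.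

With a further pair of the class in view, the gap in electronic energy stands for the gap in the zero-point-corrected energy, give or take 0.4 kcal/mol in eight cases of ten; against a gap's 0.3 kcal/mol, a barrier's own median move is 1.3 kcal/mol: twice as much or more; how true the harmonic treatment is lies outside these numbers.

This pair's gap moves by 0.2 kcal/mol, within the 0.4 kcal/mol that eight of ten keep; the pair's order holds: the 4-methoxyphenyl member has the lower barrier in electronic energy and in the zero-point-corrected energy.

How often such an estimate holds was counted on some computed cases of the class; for further cases it may hold less often.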